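Where on its path does this reaction reach its transition state, and how high does that point stand?

Let us begin at the reactant end and read the structures as drawn. The whole step is `C[N+:9](=[CH2:6])[N-:4]C(=O)C(F)(F)F.N#CC[CH:8]=[CH2:7]>>C[N:9]1[CH2:6][C@@H:8](CC#N)[CH2:7][N:4]1C(=O)C(F)(F)F`.

As drawn, from left to right, this step is a 1,3-dipolar cycloaddition of an azomethine imine to an alkene.

Take the left-hand molecule, `C[N+:9](=[CH2:6])[N-:4]C(=O)C(F)(F)F`. N9 carries a formal positive charge and a methyl group, and it is double-bonded to the methylene carbon C6. Its other neighbour is N4, which carries a formal negative charge and is bonded to a carbonyl carbon. That carbonyl carbon in turn bears a trifluoromethyl group. So the chain of C6, N9 and N4 is the three-atom unit that reacts in this molecule. The other molecule, `N#CC[CH:8]=[CH2:7]`, has a double bond between C8 and the terminal methylene carbon C7, and C8 bears the cyanomethyl group.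

Now look at the right-hand side, `C[N:9]1[CH2:6][C@@H:8](CC#N)[CH2:7][N:4]1C(=O)C(F)(F)F`. Two bonds form: C6-C8 is one new bond and N4-C7 is the other. C6-N9 drops to a single bond, and C8-C7 drops to a single bond. The formal charges on N9 and N4 are gone from the drawing. The cyanomethyl group stays on C8, the methyl group stays on N9, and the carbonyl group stays on N4. The product holds a five-membered ring.

For the path itself, here the level is B3LYP-D3(BJ)/def2-SVP in the gas phase, energies are told in electronic energy and a barrier is measured from the complex of the two partners, save where something else is named. For the bonds, charges are IAO charges and bond orders are Wiberg bond orders in the IAO basis.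

Watch the atoms that must join, C6 with C8 and N4 with C7: 24% of the way along the stretch of the path in which the bonds change, the electronic energy at B3LYP-D3(BJ)/def2-SVP in the gas phase lies 10.1 kcal/mol above the complex of the two partners; C6-C8 measures 2.63 Å (bond order 0.11), N4-C7 measures 2.47 Å (0.11).

Where does the transition state lie? The transition state comes at 49% of the stretch of the path in which the bonds change. Early or late is judged here by the bond orders: on average the two forming bonds have come 33% of their way at the transition state (early under 40%, late over 60%), which makes it early; the place on the way, in per cent of the stretch, is a second measure. The shape of this transition state is exo.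

How high does it stand? The climb comes out as a barrier of 13.8 kcal/mol above the complex of the two partners, in electronic energy at B3LYP-D3(BJ)/def2-SVP in the gas phase. Beside it stands a barrier of 18.2 kcal/mol above the complex of the two partners, in electronic energy at ωB97M-V/def2-TZVP//B3LYP-D3(BJ)/def2-SVP in the gas phase.

The path runs in one stage. Turn to C6-C8 and N4-C7 once more: 50% of the way along the stretch of the path in which the bonds change, the electronic energy at B3LYP-D3(BJ)/def2-SVP in the gas phase lies 13.9 kcal/mol above the complex of the two partners; C6-C8 measures 2.22 Å (bond order 0.37), N4-C7 measures 2.23 Å (0.31).

The point at 50% of that stretch is not the path's end: its energy stands 47.2 kcal/mol above the minimum at the product end of the path. The calculation finds a reaction energy that comes to -33.3 kcal/mol between the minima at the two ends of the path, in electronic energy at B3LYP-D3(BJ)/def2-SVP in the gas phase.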